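The question is how high the barrier stands for `CC(C)(C)[c:5]1[n:2][s:4][c:7](=O)[o:3]1` and for `O=[c:7]1[o:3][c:5](-c2ccc(Cl)cc2)[n:2][s:4]1`, two rings that differ in the group on C5, in the step `CC(C)(C)[c:5]1[n:2][s:4][c:7](=O)[o:3]1>>CC(C)(C)[C:5]#[N+:2][S-:4].O=[C:7]=[O:3]` and its counterpart for the second ring.

Both rings have five atoms: C5, N2, S4, C7 and O3. C5 bears a tert-butyl group in one member and a 4-chlorophenyl group in the other, and it is bonded to N2 and O3. C7 bears the carbonyl oxygen and is bonded to S4 and O3. As drawn, C5-O3 and S4-C7 break. C7 and O3 leave as carbon dioxide. C5, N2 and S4 remain as a chain that keeps the group on C5, with a triple bond between C5 and N2, a positive charge on N2 and a negative charge on S4. The group that varies therefore stands directly on an atom that loses a bond.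

The forecaster reasoned that a 4-chlorophenyl group on C5 would conjugate with the pi system developing along C5, N2 and S4. It expected a tert-butyl group to offer no extended pi stabilisation of the transition state. The forecaster mistakenly assumed that the group acts alike in both reactants, though the aryl group is already conjugated with the ring there and the tert-butyl group is not, and so expected the difference to be felt in the transition state. The forecaster concluded that the 4-chlorophenyl member would have the lower barrier and estimated the gap.

What follows is electronic energy at ωB97M-V/def2-TZVP on geometries from B3LYP-D3(BJ)/def2-SVP in the gas phase wherever nothing else is named, with each barrier counted from the reactant at its lowest located minimum. On the order of the two members, the blind forecast that the 4-chlorophenyl member would have the lower barrier does not hold: the barrier in electronic energy above the reactant at its lowest located minimum at ωB97M-V/def2-TZVP//B3LYP-D3(BJ)/def2-SVP in the gas phase for the 4-chlorophenyl member, 42.0 kcal/mol, is higher than that for the tert-butyl member, 38.3 kcal/mol. The blind forecast of 2.0 kcal/mol for the gap by which the 4-chlorophenyl member would lie below the other, both barriers taken in electronic energy above the reactant at its lowest located minimum at ωB97M-V/def2-TZVP//B3LYP-D3(BJ)/def2-SVP in the gas phase, came out 5.7 kcal/mol too large. In the calculation, the barrier in electronic energy above the reactant at its lowest located minimum at ωB97M-V/def2-TZVP//B3LYP-D3(BJ)/def2-SVP in the gas phase of the tert-butyl member lies 3.7 kcal/mol below that of the 4-chlorophenyl member.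

Each member's transition state comes next. By bond order is meant the Wiberg bond order in the IAO basis, at B3LYP-D3(BJ)/def2-SVP. How far has C5-O3, on the carbon that bears the group, come at each saddle point, and how far has S4-C7? At the transition state of the tert-butyl member, C5-O3 is further along than S4-C7, and C5-O3 is further along than S4-C7 at the transition state of the 4-chlorophenyl member. Side by side, the two members are about the same in the C5-O3 distance, the S4-C7 distance, the mean share of their change in bond order that the two breaking bonds have made and the synchronicity, all at the transition state. The transition state is late in both members.

At the end of the step, the reaction energy in electronic energy between the separate, relaxed molecules of the two sides at ωB97M-V/def2-TZVP//B3LYP-D3(BJ)/def2-SVP in the gas phase for the 4-chlorophenyl member, 22.3 kcal/mol, and that for the tert-butyl member, 21.8 kcal/mol, are about the same. A final comparison concerns the barriers: the barrier in electronic energy above the reactant at its lowest located minimum at B3LYP-D3(BJ)/def2-SVP in the gas phase for the 4-chlorophenyl member, 34.2 kcal/mol, is higher than that for the tert-butyl member, 32.1 kcal/mol.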